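What did the forecaster have to go on? Only the drawn reaction, `C=C/[C:3]([C-:2]=[NH2+:5])=[CH:1]\C>>C=C[C:3]1=[C:2]([NH2:5])[CH:1]1C`, the list of bonds that change, and the method to be used. No energy, no length and no bond order was in view.

What do the structures say by themselves? In the reactant `C=C/[C:3]([C-:2]=[NH2+:5])=[CH:1]\C`, C2 carries a formal negative charge and is drawn doubly bonded to N5, which carries the formal positive charge. C2 is attached to C3, and C3 is doubly bonded to C1, the carbon with the methyl group. C3 also bears a vinyl group. In the product `C=C[C:3]1=[C:2]([NH2:5])[CH:1]1C`, the new bond C1-C2 forms. C1, C2 and C3 then make a ring of three atoms. C2-N5 drops to a single bond, C2-C3 rises to a double bond, and C1-C3 drops to a single bond.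

How did the forecaster picture the event? The forecaster pictured C2 as a carbene centre with a lone pair and an empty orbital. It reasoned that N5 feeds that empty orbital and so calms the centre. The electrons of C1-C3 were expected to fill the empty orbital as C1 swings toward C2.

What did that mean for the barrier? The forecaster reasoned that the closure would have to give up part of the help from the amino group. It also thought that the small unsaturated ring would be costly to build. The barrier was expected to reflect both of these costs.

And for the transition state? The forecaster argued that conjugation of the amino and vinyl groups in the product would return too little energy for a strong driving force. It therefore expected a late transition state, with C1 already close to C2. The guessed length of the forming bond was derived from that lateness, between the expected starting separation and the expected final bond.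

How long is the forming bond at the saddle point? The calculation gives C1-C2 measuring 2.00 Å at the transition state, against C1-C2 measuring 1.49 Å at the product end of the path. On this distance: the blind forecast of 2.00 Å for C1-C2 at the transition state was exactly right, which counts as a hit.

How far have the bonds come there? A word on terms: by bond order is meant the Wiberg bond order in the IAO basis, by charge the IAO charge, at B3LYP-D3(BJ)/def2-SVP. The calculation gives a bond order of 0.62 for C1-C2 at the transition state and a bond order of 1.16 for C1-C3. Beside them stand a bond order of 1.55 for C2-C3 and a bond order of 1.38 for C2-N5. By this count, C1-C2 has made 60% of its change in bond order, and the path has a single stage. On the position of the saddle point: the blind forecast that the transition state would be late does not hold: this is a central transition state.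

How high is the climb? On the energies, what follows is electronic energy at ωB97M-V/def2-TZVP on geometries from B3LYP-D3(BJ)/def2-SVP in the gas phase wherever nothing else is named, with each barrier counted from the minimum at the reactant end of the path. The calculation gives a -5.8 kcal/mol reaction energy in electronic energy between the minima at the two ends of the path at ωB97M-V/def2-TZVP//B3LYP-D3(BJ)/def2-SVP in the gas phase. For the closure itself it gives a barrier of 32.2 kcal/mol in electronic energy above the minimum at the reactant end of the path at ωB97M-V/def2-TZVP//B3LYP-D3(BJ)/def2-SVP in the gas phase. On the barrier: the blind forecast of 22.0 kcal/mol for the barrier in electronic energy above the minimum at the reactant end of the path at ωB97M-V/def2-TZVP//B3LYP-D3(BJ)/def2-SVP in the gas phase was 10.2 kcal/mol too low.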